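`CN(C)C(=O)[C@@H:5]([CH3:9])[O:3][CH:2]=[O:6]>>CN(C)C(=O)[CH:5]=[CH2:9].[O:3]=[CH:2][OH:6]`

`COC(=O)[C@@H:5]([CH3:9])[O:3][CH:2]=[O:6]>>COC(=O)[CH:5]=[CH2:9].[O:3]=[CH:2][OH:6]`

One class holds both reactions shown: taken from left to right as drawn, either one is an ester pyrolysis (syn elimination of an acid from a carboxylic or carbonic ester).

The single change between the two structures is the group on one carbonyl carbon: the 1-(dimethylcarbamoyl)ethyl member has a dimethylamino group there, and the 1-(methoxycarbonyl)ethyl member has a methoxy group. On the left-hand side of each reaction stands one molecule, a formate ester. In it, O3 links the formyl carbon C2, which bears the carbonyl oxygen O6, to C5; C5 also bears the methyl carbon C9, and H9 is one of the hydrogens on C9. On the right-hand side stand two molecules: formic acid, built from C2, O3, O6 and H9, and an alkene that contains C5 and C9. For both reactions, H9-O6 forms, while H9-C9 and C5-O3 break. C9-C5 rises to a double bond, O3-C2 rises to a double bond, and C2-O6 drops to a single bond. The carbonyl carbon that carries the changed group is bonded to C5 on both sides, so the changed group sits two bonds away from C5. On the right-hand side it belongs to the alkene.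

The structures of reactants and products were optimised once, in the gas phase, and both media use them; two reaction energies within 1.0 kcal/mol of each other are too close to call; otherwise the more negative one is named as the lower; the level B3LYP-D3(BJ)/def2-SVP and electronic energy are common to the four reaction energies; both reaction energies are defined alike: the difference between the separate, relaxed molecules of the two sides, with the left-hand side subtracted.

The 1-(dimethylcarbamoyl)ethyl member has a reaction energy of 21.3 kcal/mol in the gas phase, the 1-(methoxycarbonyl)ethyl member one of 19.3 kcal/mol; the two differ by 2.0 kcal/mol, with the 1-(methoxycarbonyl)ethyl member the lower.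

Taken in a conductor-like polarizable continuum model of acetonitrile, the reaction energy is 17.3 kcal/mol in the 1-(dimethylcarbamoyl)ethyl member's case and 16.4 kcal/mol in the 1-(methoxycarbonyl)ethyl member's: a difference of 0.9 kcal/mol, too close to call.

The difference, the 1-(methoxycarbonyl)ethyl member's reaction energy less the 1-(dimethylcarbamoyl)ethyl member's, is what a formal exchange would cost or give: the 1-(methoxycarbonyl)ethyl member's reaction forwards together with the 1-(dimethylcarbamoyl)ethyl member's backwards.

The shifts from the gas phase to the conductor-like model of acetonitrile are -4.0 kcal/mol (the 1-(dimethylcarbamoyl)ethyl member) and -2.9 kcal/mol (the 1-(methoxycarbonyl)ethyl member); the difference was -2.0 kcal/mol and becomes -0.9 kcal/mol: a change of 1.1 kcal/mol.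

For 156 pairs from 168 reactions of the class, by size, reaction energies shift by 2.9 kcal/mol in the median and differences change by 0.3 kcal/mol; eight in ten differences change by no more than 0.6 kcal/mol; 87 pairs can be ranked in the gas phase, and in the conductor-like model of acetonitrile the ranking is unchanged in 75, reversed in none and lost, as too close, in 12; this pair was itself counted.

If a further pair from the class is to be judged, carry the difference in the gas phase over unchanged; eight times out of ten the difference in the conductor-like model of acetonitrile lies within 0.6 kcal/mol of that; in 75 of the 87 ranked pairs the lower member stays the same; the 0.3 kcal/mol of a difference compares with 2.9 kcal/mol for a reaction energy on its own: at least double; agreement between the two settings is counted; the accuracy of the continuum model is a separate matter.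

This pair's own difference changes by 1.1 kcal/mol between the two settings, outside the rule's 0.6 kcal/mol; the ranking that can be given in the gas phase, with the 1-(methoxycarbonyl)ethyl member lower, is too close to call in the conductor-like model of acetonitrile.

How often such an estimate holds was counted on some computed cases of the class; for further cases it may hold less often.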